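What separates the fluoro member from the methyl member of this reaction, and which other quantity changes along with the barrier across the whole group?

Start with those two, written out with their labels. The fluoro member is `O=[C:5]=[CH:3]F.C[Si](C)(C)CC[CH:2]=[O:6]>>C[Si](C)(C)CC[C@H:2]1[C@H:3](F)[C:5](=O)[O:6]1`, and the methyl member is `C[CH:3]=[C:5]=O.C[Si](C)(C)CC[CH:2]=[O:6]>>C[Si](C)(C)CC[C@@H:2]1[C@@H:3](C)[C:5](=O)[O:6]1`. Look at what they share, then at what separates them. In each, one partner is a ketene, with C5 doubly bonded to C3 on one side and to an oxygen on the other. The other partner is the aldehyde `C[Si](C)(C)CC[CH:2]=[O:6]`, with C2 doubly bonded to O6. C2 also carries a chain of two methylene carbons that ends in a silicon atom with three methyl groups.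

Now pair the atoms: C3 with C2, C5 with O6. Two bonds form, C3-C2 and C5-O6. C3-C5 drops to a single bond, and C2-O6 drops to a single bond as well. The product holds a four-membered ring of three carbons and one oxygen, and one of those ring carbons carries a doubly bonded oxygen outside the ring. Reading round that ring in the labelled product, you meet C2, C3, C5 and O6. The oxygen outside the ring stays doubly bonded to C5 as drawn. C3 keeps its hydrogen and its group, and C2 keeps its hydrogen and its chain. The silicon chain has no bond on the list of those that change.

Where, then, do the members differ? At one place, the group on C3. The fluoro partner `O=[C:5]=[CH:3]F` has a fluorine atom bonded to C3, and the methyl partner `C[CH:3]=[C:5]=O` has a methyl carbon there. You asked about two members, but the comparison needs all four. The chloro partner `O=[C:5]=[CH:3]Cl` has a chlorine atom at that position, and the bromo partner `O=[C:5]=[CH:3]Br` has a bromine atom. The aldehyde is the same in all four. The varying group stands directly on a reacting atom: C3 is the carbon that receives the new bond to C2, and C5 is its neighbour. As drawn, the members fall into two groups. Fluoro, chloro and bromo each put a halogen atom on C3, while methyl puts a carbon there.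

How high is the barrier for each member, and which quantity changes with it? Let us take one quantity at a time: ask the question, read the values for all four, and then turn to the next.

The barriers come to begin with. Throughout, energies are given in electronic energy at ωB97M-V/def2-TZVP//B3LYP-D3(BJ)/def2-SVP in the gas phase, unless something else is named, and a barrier is counted from the separated molecules. In rising order of the barrier in electronic energy above the separated molecules at ωB97M-V/def2-TZVP//B3LYP-D3(BJ)/def2-SVP in the gas phase: the fluoro member, 10.2 kcal/mol; the chloro member, 16.5 kcal/mol, and the bromo member, 16.6 kcal/mol, about the same; the methyl member, 21.5 kcal/mol. The series covers a range of 11.3 kcal/mol between the lowest and the highest value of the barrier in electronic energy above the separated molecules at ωB97M-V/def2-TZVP//B3LYP-D3(BJ)/def2-SVP in the gas phase in the series. Beside it stands a range of 11.1 kcal/mol between the lowest and the highest value of the barrier in electronic energy above the separated molecules at B3LYP-D3(BJ)/def2-SVP in the gas phase in the series.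

Next comes the atom that carries the varying group, and with it a word on terms: by bond order is meant the Wiberg bond order in the IAO basis, by charge the IAO charge, at B3LYP-D3(BJ)/def2-SVP. What charge does C3 hold at the transition state? In rising order of the charge on C3 at the transition state: the bromo member, -0.40 e; the chloro member, -0.34 e; the methyl member, -0.30 e; the fluoro member, -0.05 e. Does the charge on C3 at the transition state go along with the barrier?

Among the four members, in three of the five pairs that differ in both, the lower barrier in electronic energy above the separated molecules at ωB97M-V/def2-TZVP//B3LYP-D3(BJ)/def2-SVP in the gas phase goes with the less negative charge on C3 at the transition state, in the other two with the more negative: the two do not go one way together.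

The neighbour of C3 comes next. In rising order of the charge on C5 at the transition state: the fluoro member, 0.41 e; the chloro member, 0.44 e, and the methyl member, 0.44 e, and the bromo member, 0.45 e, about the same. What of the two atoms of the aldehyde? The calculation has 0.23 e on C2 at the transition state of the fluoro member and -0.35 e on O6. Beside them stand 0.23 e on C2 at the transition state of the methyl member and -0.36 e on O6. Then come 0.23 e on C2 at the transition state of the chloro member and -0.35 e on O6. Next to those are 0.24 e on C2 at the transition state of the bromo member and -0.35 e on O6.

Charges are one reading of the transition state, and geometry is another. How long is the new bond C5-O6 at that point? In rising order of the length of C5-O6 at the transition state: the methyl member, 1.69 Å, and the bromo member, 1.71 Å, and the chloro member, 1.71 Å, about the same; the fluoro member, 1.76 Å.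

Where on the path does the transition state stand? The transition state is early in all four members. How far have the two new bonds come in each member, and how evenly do they share the change? The synchronicity speaks to the second part of that question. The two forming bonds have made 31% of their change in bond order on average at the transition state of the fluoro member, alongside a synchronicity of 0.74 at the transition state of the fluoro member. Next, the two forming bonds have made 36% of their change in bond order on average at the transition state of the chloro member, and a synchronicity of 0.74 at the transition state of the chloro member stands beside it. The two forming bonds have made 37% of their change in bond order on average at the transition state of the bromo member, and with that goes a synchronicity of 0.73 at the transition state of the bromo member. Finally, the two forming bonds have made 39% of their change in bond order on average at the transition state of the methyl member, with a synchronicity of 0.76 at the transition state of the methyl member.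

One quantity remains, and it looks at the two ends of the whole reaction instead of the transition state. Each member starts from its two separate partners and finishes as a product with the ring you traced above. In rising order of the reaction energy in electronic energy between the separate, relaxed molecules of the two sides at ωB97M-V/def2-TZVP//B3LYP-D3(BJ)/def2-SVP in the gas phase: the fluoro member, -46.5 kcal/mol; the chloro member, -38.6 kcal/mol, and the bromo member, -38.2 kcal/mol, about the same; the methyl member, -36.0 kcal/mol. Does the reaction energy go along with the barrier here?

Among the four members, in every pair that differs in both, the lower barrier in electronic energy above the separated molecules at ωB97M-V/def2-TZVP//B3LYP-D3(BJ)/def2-SVP in the gas phase goes with the lower reaction energy between the separate, relaxed molecules of the two sides.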